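The bonds to be made and broken are named by atom label in the reaction as drawn: `[CH3:3][OH:5].CCOC(C)(C)[CH:9]=[O:8]>>[CH2:3]=[O:5].CCOC(C)(C)[CH2:9][OH:8]`. The step drawn here, read from left to right, is an uncatalysed transfer of two hydrogens from an alcohol to a carbonyl group. Two bonds have to be made and two broken: H3-C9 forms, H5-O8 forms, H3-C3 breaks, O5-H5 breaks. The alcohol on the left is methanol, `[CH3:3][OH:5]`. Its carbon, C3, bears three hydrogens, one of which is H3, and is singly bonded to the oxygen O5, which bears H5. The carbonyl partner is an aldehyde, `CCOC(C)(C)[CH:9]=[O:8]`. Its carbonyl carbon, C9, is double-bonded to O8 and bears one hydrogen. The fourth bond at C9 goes to a carbon that bears two methyl groups and an ethoxy group and has no hydrogen of its own. O8 bears no hydrogen in the aldehyde. The two methyl groups and the ethoxy group carry no labels, and none of their bonds stands among those that change. Neither reactant contains a ring, and every species in the equation is neutral, with no formal charge on any atom. H3 is bonded to carbon on both sides of the arrow, to C3 on the left and to C9 on the right. H5 is bonded to oxygen on both sides, to O5 on the left and to O8 on the right. The arrow joins reactants and products in one step, and all six bond changes belong to it. On the right stand two molecules. In formaldehyde, `[CH2:3]=[O:5]`, C3-O5 rises to a double bond and C3 bears two hydrogens. In the new alcohol, `CCOC(C)(C)[CH2:9][OH:8]`, C9-O8 drops to a single bond, C9 bears two hydrogens, and O8 bears the former H5. Both barriers count from the separated molecules, at B3LYP-D3(BJ)/def2-SVP, with geometries and harmonic frequencies of that level, as ideal gases at 298.15 K and 1 atm each; in this class two molecules meet at the saddle point. Added here are the changes in zero-point energy and thermal enthalpy and the entropy term, which is minus the temperature times the change in entropy. The barrier goes from 19.5 kcal/mol in electronic energy to 28.9 kcal/mol in free energy: by +9.4 kcal/mol. The entropy term alone comes to +12.6 kcal/mol: at the saddle point two molecules move as one unit, and free motion has turned into vibration. Over 91 counted reactions of the class: a median of +9.7 kcal/mol, +8.9 kcal/mol to +10.4 kcal/mol for four in five; here it lies inside that range. Adding 9.7 kcal/mol to the electronic barrier of each of these reactions gave the one in free energy to within 0.8 kcal/mol in at least four cases in five: the margin to keep. This reaction's own sum, 29.2 kcal/mol, misses the computed 28.9 kcal/mol by 0.3 kcal/mol: inside the margin. With the geometries unchanged, a better level, ωB97M-V/def2-TZVP, gives this step an electronic barrier of 28.8 kcal/mol.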